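`C=[C:3]([O:9]C)/[CH:8]=[CH:2]\N`

The drawing places a methoxy group on C3 and an amino group on C2, with C8, bearing one hydrogen, between them: `C=[C:3]([O:9]C)/[CH:8]=[CH:2]\N>>C=[C:3]=[CH:8][C@@H:2](N)[O:9]C`. In this step, as in every member of its class, a carbon-oxygen bond forms, a carbon-oxygen bond breaks, a carbon-carbon single bond becomes a double bond and a carbon-carbon double bond becomes a single bond; the members are steps that start from one molecule, all from two public data sets and recomputed here. The sorting looks at the changing bonds and at which of them share an atom, at nothing beyond in the molecule; the members hold up to 10 non-hydrogen atoms. The reactant is a diene of seven non-hydrogen atoms. Its chain runs from a terminal methylene, doubly bonded to C3, through C3 and C8 to C2. C3 carries the methoxy group through O9, and C2 carries the amino group. C8 and C2 bear one hydrogen each, and C3 bears none. C3-C8 is the single bond between the two double bonds, and C8-C2 is the double bond at the amino end, drawn with C3 and the nitrogen cis across it. O9 and C2 are joined through C3 and C8, three bonds apart as drawn. In the step, C3-O9 breaks and C2-O9 forms. C8-C2 drops to a single bond, and C3-C8 rises to a double bond. At the saddle point the reacting atoms C2, C8, C3 and O9 form a ring of four atoms. The product is an allene, an isomer of the reactant: C3 now stands between two double bonds, one to the methylene carbon and one to C8, and C2 is a stereocentre bearing the amino group, the methoxy group, a hydrogen and C8. Measured from the minimum at the reactant end of the path, the two barriers share one level, B3LYP-D3(BJ)/def2-SVP, which also gave geometries and harmonic frequencies; the gas counts as ideal, 1 atm, 298.15 K; in this class one molecule passes through the saddle point. Zero-point energy, thermal enthalpy and entropy all change on the way up; the first two changes, and minus the temperature times the third, make the electronic barrier a free energy of activation. A correction of -3.4 kcal/mol leads from this step's barrier of 73.6 kcal/mol in electronic energy to 70.2 kcal/mol in free energy. -0.2 kcal/mol is the entropy term by itself: translation and nearly all rotation of the single molecule carry through to the saddle point unchanged. -2.2 kcal/mol is the median correction over 284 of the class's steps, and -3.3 kcal/mol to -0.7 kcal/mol holds four in five of them; the step told here lies under that range. For a further step of the class: its electronic barrier less 2.2 kcal/mol, margin 1.5 kcal/mol: enough in at least four of five counted steps. Checked on this step itself: 71.4 kcal/mol from the rule, 70.2 kcal/mol from the calculation, a distance of 1.2 kcal/mol, inside the margin; the margin is the greater distance from the median to an end of the range, so a step past the end nearer the median may still fall inside it.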